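`[H]/N=[CH:6]/[C:7](O)=[CH:8]\[NH:3]C`

Start with a ring of four atoms, N3, C6, C7 and C8: these are the reacting atoms at the saddle point of the step `[H]/N=[CH:6]/[C:7](O)=[CH:8]\[NH:3]C>>[H]/N=[CH:6]/[NH:3]C.O[C:7]#[CH:8]`. Sorted by what happens to the bonds, this step stands with steps that start from one molecule, from a public data set, recomputed at one level, in which likewise a carbon-nitrogen bond forms, a carbon-carbon bond breaks, a carbon-nitrogen bond breaks and a carbon-carbon double bond becomes a triple bond. For the class it counts which bonds change and which of them share an atom, nothing else in the molecule; no member has more than 10 non-hydrogen atoms.

What are you looking at on the left? The reactant `[H]/N=[CH:6]/[C:7](O)=[CH:8]\[NH:3]C` is one open chain of carbon and nitrogen atoms, and its single branch is a hydroxyl group. At one end of the chain stands an imine: C6 carries one hydrogen and a double bond to a nitrogen that bears a hydrogen of its own. A single bond joins C6 to C7. And what does C7 carry? It carries the hydroxyl group and a double bond to C8. C8 carries one hydrogen and a single bond to N3, and N3 carries one hydrogen and a methyl group. You can read the C7-C8 double bond as an enol at C7 and an enamine at C8, both on the same two carbon atoms.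

Which bonds change? Two bonds break, C7-C6 and N3-C8, and one molecule becomes two. N3-C6 is the new bond, and it puts both nitrogens on C6, in the amidine `[H]/N=C/NC`. C7-C8 rises to a triple bond, in the alkyne `[CH:8]#[C:7]O`, with the hydroxyl group on C7 and one hydrogen on C8.

The two barriers are taken from the minimum at the reactant end of the path; one level serves throughout, B3LYP-D3(BJ)/def2-SVP, for geometries and harmonic frequencies too; free energies are for an ideal gas at 1 atm, 298.15 K; in this class one molecule passes through the saddle point. To the electronic barrier are added the changes in zero-point energy and thermal enthalpy and the entropy term, which is minus the temperature times the change in entropy. A correction of -2.2 kcal/mol leads from this step's barrier of 94.6 kcal/mol in electronic energy to 92.4 kcal/mol in free energy. In the 50 steps counted for this class the median correction is -2.6 kcal/mol, four in five from -4.0 kcal/mol to -1.3 kcal/mol; this step's correction lies inside that range. With only the electronic barrier of a further step in hand: take off 2.6 kcal/mol, keep 1.4 kcal/mol as margin; at least four of five counted steps lay inside. Here: 94.6 kcal/mol less 2.6 kcal/mol leaves 92.0 kcal/mol, against 92.4 kcal/mol computed: 0.4 kcal/mol apart, inside the margin.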